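`FC(F)(F)[C:9]1=[C:4](c2ccccc2)[O:3][C:6](=[O:1])[C:2]1=[O:7]`

In the reactant a trifluoromethyl group sits on C9 and a phenyl group on C4, the two carbons joined by the ring's carbon-carbon double bond. O3 links C4 to the carbonyl carbon C6, which bears O1, and the neighbouring carbonyl carbon C2, which bears O7, stands between C6 and C9. The reaction as drawn is `FC(F)(F)[C:9]1=[C:4](c2ccccc2)[O:3][C:6](=[O:1])[C:2]1=[O:7]>>[O+:1]#[C-:6].FC(F)(F)[C:9]([C:4](c1ccccc1)=[O:3])=[C:2]=[O:7]`. As drawn, from left to right, this step is a loss of carbon monoxide from a furan-2,3-dione to an alpha-oxoketene. The reactant `[O:1]=[C:6]1[O:3][C:4](c2ccccc2)=[C:9](C(F)(F)F)[C:2]1=[O:7]` holds a five-membered ring of four carbons and one oxygen, with C9, C4, O3, C6 and C2 in that order around it. C6 and C2 carry no substituent beyond their carbonyl oxygens. Two bonds break, O3-C6 and C6-C2, and both end at C6, so this carbon leaves the ring with O1 attached and the ring opens. No new connection between atoms forms as drawn, and each remaining change is a change of bond order. C6-O1 rises to a triple bond, and the small product `[C-:6]#[O+:1]` is drawn with a formal negative charge on C6 and a formal positive charge on O1. In the organic fragment O3-C4 rises to a double bond, C9-C4 drops to a single bond, and C2-C9 rises to a double bond. The open-chain product `[O:7]=[C:2]=[C:9]([C:4](=[O:3])c1ccccc1)C(F)(F)F` has a new carbonyl group at C4, which still bears the phenyl group. C2 now has two neighbours, C9 and O7, and is drawn with a double bond to each, while C9 bears the trifluoromethyl group and the new carbonyl carbon C4. In this class one molecule passes through the saddle point; level, geometries and harmonic frequencies: B3LYP-D3(BJ)/def2-SVP, gas phase; both barriers count from the reactant at its lowest located minimum. Vibrations keep half a quantum each even at absolute zero: the zero-point energy; its change on the way to the saddle point goes into the barrier. 32.1 kcal/mol in electronic energy, 29.2 kcal/mol with zero-point energy: a correction of -2.9 kcal/mol. Four in five of 313 counted reactions of the class show a correction from -3.0 kcal/mol to -2.5 kcal/mol, median -2.8 kcal/mol. For a further reaction of the class: its electronic barrier less 2.8 kcal/mol, margin 0.3 kcal/mol: enough in at least four of five counted reactions. Here: 29.3 kcal/mol with the median correction, 29.2 kcal/mol by the calculation: 0.1 kcal/mol apart, inside the margin.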